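Two bonds have to break in `FC(F)(F)OC[C@@:4]1([Cl:2])[N:6]=[N:9]1>>FC(F)(F)OC[C:4][Cl:2].[N:6]#[N:9]`: C4-N6 and C4-N9, the two links from the ring carbon to the ring nitrogens, and no new bond is drawn forming. As drawn, from left to right, this step is a loss of dinitrogen from a diazirine to a carbene. The reactant, `FC(F)(F)OC[C:4]1([Cl:2])[N:6]=[N:9]1`, holds a three-membered ring. C4 carries Cl2 and a methylene group, and that methylene bears the trifluoromethoxy group. N6-N9 is drawn double in the ring and triple in the departing dinitrogen, and C4-Cl2 is a single line in the drawing on both sides.

The drawing leaves several matters open. How far have the two ring bonds stretched at the saddle point, and are they stretched alike? Where between reactant and product does that point lie? Does C4 take up electron density on the way there? How high is the climb, and where does the step end?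

The ring starts with C4-N6 measuring 1.45 Å at the reactant end of the path and C4-N9 measuring 1.45 Å. At the saddle point the optimised structure has C4-N6 at 2.06 Å and C4-N9 at 1.76 Å at the transition state. To describe the bonding at this point, note that by bond order is meant the Wiberg bond order in the IAO basis, by charge the IAO charge, at B3LYP-D3(BJ)/def2-SVP. There the calculation finds a bond order of 0.48 for C4-N6 at the transition state and a bond order of 0.62 for C4-N9, with a bond order of 2.43 for N6-N9. The carbon-chlorine link shows a bond order of 1.17 for C4-Cl2. In terms of progress, C4-N6 has made 50% of its change in bond order, while C4-N9 has made 35% of its change in bond order. The two breaking bonds have made 43% of their change in bond order on average, and the transition state is central. The path runs in one stage. On the question of electron density, the ring carbon carries a charge of 0.14 e on C4 at the reactant end of the path and a charge of -0.07 e on C4 at the transition state.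

For the climb itself, what follows is electronic energy at ωB97M-V/def2-TZVP on geometries from B3LYP-D3(BJ)/def2-SVP in the gas phase wherever nothing else is named, with each barrier counted from the minimum at the reactant end of the path. On the geometries optimised at B3LYP-D3(BJ)/def2-SVP, the saddle point's and those of the minima on both sides, the barrier in electronic energy above the minimum at the reactant end of the path in the gas phase comes to 31.6 kcal/mol at B3LYP-D3(BJ)/def2-SVP, 37.9 kcal/mol at PBE0-D3(BJ)/def2-SVP, 35.0 kcal/mol at ωB97X-D/6-311+G(d,p), 38.6 kcal/mol at ωB97X-D/def2-SVP and 31.5 kcal/mol at ωB97M-V/def2-TZVP. The surrounding medium comes next: going from the gas phase to the SMD (solvation model based on density) continuum model of acetonitrile at B3LYP-D3(BJ)/def2-SVP, in electronic energy, moves the barrier, counted from the reactant at its lowest located minimum, by 0.4 kcal/mol, which counts as about the same. The other end of the path comes with a 3.7 kcal/mol reaction energy in electronic energy between the minima at the two ends of the path at ωB97M-V/def2-TZVP//B3LYP-D3(BJ)/def2-SVP in the gas phase.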